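At the reactant end of the path stand two partners, the azomethine ylide `[CH2-]/[N+](C)=C/C(C)=O` and the alkene `C=C(C)C(C)=O`, and every bond is as drawn on the left of the arrow. With labels on the reacting atoms, the step is drawn as `CC(=O)/[CH:2]=[N+:5](\C)[CH2-:7].CC(=O)[C:4](C)=[CH2:9]>>CC(=O)[C@H:2]1[N:5](C)[CH2:7][CH2:9][C@@:4]1(C)C(C)=O`.

As drawn, from left to right, this step is a 1,3-dipolar cycloaddition of an azomethine ylide to an alkene.

In the first partner, C2 carries an acetyl group and a hydrogen and stands double-bonded to N5. N5 bears the positive charge as drawn, along with a methyl group and C7, and C7 is a methylene end with the negative charge. In the second partner, C4 carries a methyl group and an acetyl group, and a double bond joins it to the methylene end C9.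

Two bonds form: C2-C4 and C7-C9. C2-N5 and C4-C9 each drop to a single bond. On the right of the arrow, the formal charges on N5 and C7 are gone. The product `CC(=O)[C@H:2]1[N:5](C)[CH2:7][CH2:9][C@@:4]1(C)C(C)=O` holds a five-membered ring with one nitrogen atom in it. Read round that ring, the atoms run C2, N5, C7, C9, C4. C4 ends with four carbon neighbours: C2, C9, the methyl carbon and the acetyl carbon. The shape of the transition state on this path is endo.

Two conventions govern the numbers from here on. Unless something else is named, barriers are counted from the complex of the two partners and given in electronic energy, in the gas phase, at B3LYP-D3(BJ)/def2-SVP. Bond orders are Wiberg bond orders in the IAO basis and charges are IAO charges.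

The atoms to watch are the two pairs that end up bonded, C2 with C4 and C7 with C9. In the calculation, 2% of the way along the stretch of the path in which the bonds change, the electronic energy at B3LYP-D3(BJ)/def2-SVP in the gas phase lies 0.6 kcal/mol above the complex of the two partners; C2-C4 measures 2.84 Å (bond order 0.06), C7-C9 measures 2.61 Å (0.14).

Where on this path does the transition state lie? The transition state is reached at 17% of the stretch of the path in which the bonds change. The calculation puts the climb to it at a 1.4 kcal/mol barrier at B3LYP-D3(BJ)/def2-SVP in the gas phase, in electronic energy, above the complex of the two partners. Beside it stands a 3.2 kcal/mol barrier at ωB97M-V/def2-TZVP//B3LYP-D3(BJ)/def2-SVP in the gas phase, in electronic energy, above the complex of the two partners.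

How far have the bond changes come at that saddle point? Judged by how far the bond changes have come at the transition state, 17% on average (under 40% early, over 60% late), the transition state is early; the per cent of the stretch says where it lies on the way, which is another measure. The path runs in one stage.

Do C7-C9 and C2-C4 change together, or one after the other? Along the path C7-C9 changes before C2-C4.

At which point of the stretch does each of the two reach the middle of its change? C7-C9 is half changed at 32% of the stretch of the path in which the bonds change, and C2-C4 is half changed at 70% of that stretch.

Look again at the atom pairs C2 with C4 and C7 with C9, which by now stand in the ring of the drawn product as neighbours. Here, 97% of the way along the stretch of the path in which the bonds change, the electronic energy at B3LYP-D3(BJ)/def2-SVP in the gas phase lies 30.9 kcal/mol below the complex of the two partners; C2-C4 measures 1.72 Å (bond order 0.81), C7-C9 measures 1.55 Å (0.98). From the point at 97% of that stretch the energy has 7.5 kcal/mol yet to fall to the minimum at the product end of the path. The step has a reaction energy of -38.4 kcal/mol at B3LYP-D3(BJ)/def2-SVP in the gas phase, in electronic energy, between the minima at the two ends of the path. For steps much like this one the more reliable ωB97M-V/def2-TZVP puts the reaction energy about 10 kcal/mol lower than B3LYP-D3(BJ)/def2-SVP does, which would make it about -48 kcal/mol for this step.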